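`C[C:7]1(C)[O:2][CH:8]=[C:3]1c1cccc([N+](=O)[O-])c1>>C[C:7](C)=[C:3](c1cccc([N+](=O)[O-])c1)[CH:8]=[O:2]`

`CCC(=O)[C:3]1=[CH:8][O:2][C:7]1(C)C>>CCC(=O)[C:3]([CH:8]=[O:2])=[C:7](C)C`

One class holds both reactions shown: taken from left to right as drawn, either one is a four-electron ring opening of a 2H-oxete.

The single change between the two structures is the group on C3: a 3-nitrophenyl group in the 3-nitrophenyl member, a propanoyl group in the propanoyl member. On the left-hand side of each reaction stands a four-membered ring of O2, C8, C3 and C7, in which C7 bears two methyl groups and C8 bears one hydrogen. On the right-hand side stands an open chain, with C8 and O2 forming an aldehyde group on C3. In both reactions the O2-C7 bond breaks and the ring is gone. O2-C8 rises to a double bond, C3-C7 rises to a double bond, and C8-C3 drops to a single bond. The changed group sits directly on C3, an atom whose bonds change, on both sides of each reaction, and C3 links it to C7 and to C8. In the 3-nitrophenyl member a carbon of the benzene ring is bonded to C3, and the nitro group stands on that ring, meta to this bond, away from the atoms whose bonds change. In the propanoyl member the carbonyl carbon of the group is bonded to C3, and this carbon bears the ethyl chain and a carbonyl oxygen that is a separate atom from O2.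

One definition serves both members: right-hand side less left-hand side, taken between the reactant and the product, each at its lowest located minimum; the four numbers rest on the structures optimised in the gas phase; the reaction energies compared are electronic ones, from the single level B3LYP-D3(BJ)/def2-SVP; reaction energies are ranked with their signs, the more negative being the lower, and not ranked at 1.0 kcal/mol or less apart. In the gas phase the 3-nitrophenyl member shows a reaction energy of -18.2 kcal/mol, the propanoyl member one of -16.0 kcal/mol; the difference comes to 2.2 kcal/mol, and the lower value belongs to the 3-nitrophenyl member. The 3-nitrophenyl member has a reaction energy of -18.8 kcal/mol in a conductor-like polarizable continuum model of acetonitrile, the propanoyl member one of -17.0 kcal/mol: a difference of 1.8 kcal/mol, and the 3-nitrophenyl member lies lower. Subtracting the 3-nitrophenyl member's reaction energy from the propanoyl member's gives the energy of a formal exchange: the propanoyl member's reaction forwards, the 3-nitrophenyl member's backwards. From the gas phase to the conductor-like model of acetonitrile, -0.6 kcal/mol is the shift of the 3-nitrophenyl member's reaction energy and -1.0 kcal/mol that of the propanoyl member's; with its sign, the difference is +2.2 kcal/mol before and +1.8 kcal/mol after the change, 0.4 kcal/mol apart. Within the class (368 counted pairs from 264 reactions), this change of medium shifts a reaction energy by 1.0 kcal/mol and the difference within a pair by 0.6 kcal/mol, median sizes; in eight pairs out of ten the difference changes by at most 1.1 kcal/mol; for the 303 pairs that can be ranked in the gas phase, the ranking in the conductor-like model of acetonitrile is the same in 289, reversed in none and too close to call in 14; that count includes this pair. If a further pair from the class is to be judged, take the difference in the conductor-like model of acetonitrile to be its value in the gas phase: within 1.1 kcal/mol of that value eight times out of ten; of the 303 ranked pairs the ranking survives in 289; one reaction energy alone shifts by 1.0 kcal/mol in the median, more than the 0.6 kcal/mol of a difference but short of double; the 1.1 kcal/mol reflects how the differences scatter, not how accurate the continuum model is. In this pair the difference changes by 0.4 kcal/mol, within the rule's 1.1 kcal/mol; the 3-nitrophenyl member stays the lower member, in the gas phase and in the conductor-like model of acetonitrile.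

How often such an estimate holds was counted on some computed cases of the class; for further cases it may hold less often.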